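The bonds to be made and broken can be read from the step as drawn, `C/[C:2]([C:3](c1ccccc1)=[CH2:8])=[CH:6]/[CH3:4]>>C/[C:2](=[C:3](\c1ccccc1)[CH3:8])[CH:6]=[CH2:4]`: H4-C8 forms and H4-C4 breaks. H4 starts on the methyl carbon C4 and ends on the methylene carbon C8, and these two carbons are the ends of the five-carbon chain C4, C6, C2, C3, C8. In the reactant the double bonds of this chain are C3-C8 and C6-C2, joined through C2-C3; in the product they are C4-C6 and C2-C3, joined through C6-C2. So C6-C2 and C3-C8 each drop to a single bond, and C4-C6 and C2-C3 each rise to a double bond. C2 keeps its methyl group and C3 its phenyl ring on both sides of the drawing. The step drawn here, read from left to right, is a [1,5]-sigmatropic hydrogen shift.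

The saddle point and the minima on both sides were optimised at B3LYP-D3(BJ)/def2-SVP, and each of the other levels discussed here is a single point on those structures. How high is the barrier at the level of the geometry? What does each other level give for this same saddle point? What reaction energy belongs to each level, and how far does each barrier lie from the value at the geometry's own level?

For what comes next, the level is B3LYP-D3(BJ)/def2-SVP in the gas phase, the energies are given in electronic energy and a barrier is counted from the reactant at its lowest located minimum, unless something else is named. The transfer of H4 from C4 to C8 has a barrier that comes to 35.6 kcal/mol above the reactant at its lowest located minimum, in electronic energy at B3LYP-D3(BJ)/def2-SVP in the gas phase. A first single point on those structures returns a barrier that comes to 37.1 kcal/mol above the reactant at its lowest located minimum, in electronic energy at B3LYP-D3(BJ)/def2-TZVP//B3LYP-D3(BJ)/def2-SVP in the gas phase. A second one brings a barrier that comes to 37.6 kcal/mol above the reactant at its lowest located minimum, in electronic energy at B3LYP/6-31G(d)//B3LYP-D3(BJ)/def2-SVP in the gas phase. The third gives this saddle point a barrier that comes to 34.7 kcal/mol above the reactant at its lowest located minimum, in electronic energy at PBE0-D3(BJ)/def2-TZVP//B3LYP-D3(BJ)/def2-SVP in the gas phase. The fourth assigns it a barrier that comes to 38.2 kcal/mol above the reactant at its lowest located minimum, in electronic energy at ωB97X-D/def2-SVP//B3LYP-D3(BJ)/def2-SVP in the gas phase. The fifth and final single point yields a barrier that comes to 39.4 kcal/mol above the reactant at its lowest located minimum, in electronic energy at ωB97X-D/6-311+G(d,p)//B3LYP-D3(BJ)/def2-SVP in the gas phase.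

Now the two ends of the path, with H4 on C4 on one side and on C8 on the other. The geometry's own level places between them a reaction energy that comes to 0.4 kcal/mol between the reactant and the product, each at its lowest located minimum, in electronic energy at B3LYP-D3(BJ)/def2-SVP in the gas phase. The first single point returns a reaction energy that comes to 0.4 kcal/mol between the reactant and the product, each at its lowest located minimum, in electronic energy at B3LYP-D3(BJ)/def2-TZVP//B3LYP-D3(BJ)/def2-SVP in the gas phase. The second brings a reaction energy that comes to 0.8 kcal/mol between the reactant and the product, each at its lowest located minimum, in electronic energy at B3LYP/6-31G(d)//B3LYP-D3(BJ)/def2-SVP in the gas phase. The third gives a reaction energy that comes to 0.3 kcal/mol between the reactant and the product, each at its lowest located minimum, in electronic energy at PBE0-D3(BJ)/def2-TZVP//B3LYP-D3(BJ)/def2-SVP in the gas phase. The fourth assigns a reaction energy that comes to 1.1 kcal/mol between the reactant and the product, each at its lowest located minimum, in electronic energy at ωB97X-D/def2-SVP//B3LYP-D3(BJ)/def2-SVP in the gas phase. The fifth yields a reaction energy that comes to 1.0 kcal/mol between the reactant and the product, each at its lowest located minimum, in electronic energy at ωB97X-D/6-311+G(d,p)//B3LYP-D3(BJ)/def2-SVP in the gas phase.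

Each barrier can now be set against the value at the geometry's own level, with the levels taken in the same order. For the first single point, in electronic energy in the gas phase, the change from B3LYP-D3(BJ)/def2-SVP to B3LYP-D3(BJ)/def2-TZVP//B3LYP-D3(BJ)/def2-SVP raises the barrier, counted from the reactant at its lowest located minimum, by 1.5 kcal/mol. For the second, in electronic energy in the gas phase, the change from B3LYP-D3(BJ)/def2-SVP to B3LYP/6-31G(d)//B3LYP-D3(BJ)/def2-SVP raises the barrier, counted from the reactant at its lowest located minimum, by 2.0 kcal/mol. For the third, in electronic energy in the gas phase, the change from B3LYP-D3(BJ)/def2-SVP to PBE0-D3(BJ)/def2-TZVP//B3LYP-D3(BJ)/def2-SVP moves the barrier, counted from the reactant at its lowest located minimum, by 0.9 kcal/mol: the two values count as about the same. For the fourth, in electronic energy in the gas phase, the change from B3LYP-D3(BJ)/def2-SVP to ωB97X-D/def2-SVP//B3LYP-D3(BJ)/def2-SVP raises the barrier, counted from the reactant at its lowest located minimum, by 2.6 kcal/mol. For the fifth, in electronic energy in the gas phase, the change from B3LYP-D3(BJ)/def2-SVP to ωB97X-D/6-311+G(d,p)//B3LYP-D3(BJ)/def2-SVP raises the barrier, counted from the reactant at its lowest located minimum, by 3.8 kcal/mol.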